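I start with what is drawn. The reactant is `C[C:8]([C:2](=O)[CH:6](C)[CH3:3])=[CH2:5]`. It is a ketone. The carbonyl carbon is C2. On one side C2 is bonded to C8, and C8 carries a methyl group and a double bond to the methylene carbon C5. On the other side C2 is bonded to C6. C6 carries one hydrogen and two methyl groups, and one of these is C3, with H3 on it.

Now the products: `C[CH:6]=[CH2:3]` and `C[C:8](=[C:2]=O)[CH3:5]`. I compare them with the reactant, bond by bond. H3 sits on C3 at the start and on C5 at the end. So C3-H3 breaks and C5-H3 forms. C6 and C2 end up in different molecules, so C6-C2 breaks. C6-C3 rises to a double bond; that gives the propene. C2-C8 rises to a double bond as well, next to the carbonyl oxygen, and that gives the ketene. C8-C5 drops to a single bond, and C5 ends as a methyl group.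

I count the atoms involved: C5, C8, C2, C6, C3, H3. The reacting atoms form a ring of six at the transition state. The hydrogen passes across it from one end to the other.

My questions are these. Where on the path does the transition state lie? Do the three bonds that form or break change in one go or in separate stages? How high is the barrier?

I need conventions to go on. For the energies, barriers are counted from the minimum at the reactant end of the path; unless something else is named they are given in electronic energy, in the gas phase, at B3LYP-D3(BJ)/def2-SVP. For the bonds, the bond orders are of Wiberg's kind, in the IAO basis.

I walk the path from the reactant end. The thing to look at near the start is how long C6-C2 already is, and how close H3 stands to C5. In the calculation, 1% into the stretch of the path in which the bonds change, the electronic energy at B3LYP-D3(BJ)/def2-SVP in the gas phase stands at 21.2 kcal/mol above the minimum at the reactant end of the path; C5-H3 is 1.98 Å long (bond order 0.04), C3-H3 is 1.10 Å long (0.92), C6-C2 is 1.66 Å long (0.89).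

Next I want the top of the path. There I look at H3 between its two carbons, and at the gap from C6 to C2. On the location, the transition state comes at 54% of the stretch of the path in which the bonds change. At that place, 54% into the stretch of the path in which the bonds change, the electronic energy at B3LYP-D3(BJ)/def2-SVP in the gas phase stands at 60.1 kcal/mol above the minimum at the reactant end of the path; C5-H3 is 1.31 Å long (bond order 0.52), C3-H3 is 1.45 Å long (0.41), C6-C2 is 2.07 Å long (0.42).

How does this saddle point rank by bond progress? I take the computed verdict: judged by how far the bond changes have come, the transition state is central.

Now the sequence question. For the two bonds to hydrogen, at the transition state, C3-H3 and C5-H3 are about equally far along. For the hydrogen leaving C3 against the carbon-carbon cleavage, at the transition state, C3-H3 and C6-C2 are about equally far along. And over the whole course, along the path the bonds change in one stage.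

What remains is the height. The path's own top corresponds to a 60.1 kcal/mol barrier in electronic energy above the minimum at the reactant end of the path at B3LYP-D3(BJ)/def2-SVP in the gas phase. On the same geometries, the second method yields a 66.9 kcal/mol barrier in electronic energy above the minimum at the reactant end of the path at ωB97M-V/def2-TZVP//B3LYP-D3(BJ)/def2-SVP in the gas phase.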